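Which bonds change in the step `CC[C:1](C)=[N+:5]=[N-:3].COC[N:4]=[CH2:8]>>CC[C@:1]1(C)[N:5]=[N:3][N:4](COC)[CH2:8]1`, and between which labelled atoms?

In `CC[C:1](C)=[N+:5]=[N-:3]` the carbon C1 carries an ethyl group and a methyl group and is doubly bonded to N5, which bears the positive formal charge, while the terminal nitrogen N3 bears the negative one. In `COC[N:4]=[CH2:8]` the nitrogen N4 carries a methoxymethyl group and is doubly bonded to C8, a methylene end.

The step drawn here, read from left to right, is a 1,3-dipolar cycloaddition of a diazo compound to an imine.

Two bonds form. C1-C8 forms between the substituted carbon of the diazo compound and the methylene end of the imine. N3-N4 forms between the terminal nitrogen and the imine nitrogen. C1-N5 drops to a single bond, and C8-N4 drops to a single bond. The product `CC[C@:1]1(C)[N:5]=[N:3][N:4](COC)[CH2:8]1` is a neutral ring of five atoms, and both formal charges of the diazo compound are gone. C1 is drawn there with one defined configuration, its four neighbours being the ethyl group, the methyl group, N5 and C8. N4 now has three single bonds, to the methoxymethyl group, to N3 and to C8.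

Each barrier stands above the separated molecules; the barriers told here are electronic energies, all at B3LYP-D3(BJ)/def2-SVP; nothing was optimised in a solvent model: the gas-phase geometries are kept, and the energy in such a model is computed on them as they are. The barrier of this step is 7.5 kcal/mol in a conductor-like polarizable continuum model of acetonitrile, 7.1 kcal/mol in the SMD (solvation model based on density) continuum model of acetonitrile; that makes a shift of -0.4 kcal/mol. Taking the 65 counted steps of the class together, the shift of the barrier has -0.9 kcal/mol as its median and -1.5 kcal/mol to -0.4 kcal/mol as the span of eight in ten; this step is one of the counted; it lies at the upper edge of that span. Should a further step of the class come up, to get the barrier in the SMD model of acetonitrile, take 0.9 kcal/mol off the one in the conductor-like model of acetonitrile; the margin on that is 0.6 kcal/mol, the farthest that the span runs from its median; that margin is on the change of model alone; the margin of this class is larger than half of its median shift (0.6 kcal/mol against 0.9 kcal/mol): in eight of ten counted steps the barrier shifts the same way, by -1.5 kcal/mol at one end and -0.4 kcal/mol at the other. With this step's own numbers the rule reads 7.5 kcal/mol less 0.9 kcal/mol, or 6.6 kcal/mol; the barrier computed in the SMD model of acetonitrile is 7.1 kcal/mol, so that 0.5 kcal/mol lies between the two, inside the margin; the barrier in the conductor-like model of acetonitrile, left as it is, lies 0.4 kcal/mol from the value computed in the SMD model of acetonitrile: nearer than the rule's estimate.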